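Let us look at what is drawn on the board before we ask anything of the calculation. Our first molecule, `CC[CH:7]=[C:9]=O`, carries an ethyl group on C7, and C7 also bears one hydrogen. C7 is doubly bonded to C9, and C9 is doubly bonded to its oxygen, so this is a ketene with the ethyl group on its terminal carbon. Our second molecule, `COC=[C:6]=[O:1]`, carries a methoxy group on the unlabelled carbon next to C6. That carbon is doubly bonded to C6, and C6 is doubly bonded to O1, so this is a ketene too. Note where the groups sit: the ethyl group stands directly on C7, a reacting atom, while the methoxy group stands one atom away from C6.

Now the right-hand side, `CC[C@H:7]1[C:9](=O)[O:1]/[C:6]1=C/OC`. It holds a four-membered ring. Going round that ring we meet C7, C9, O1 and C6. C9 keeps its oxygen as a carbonyl group outside the ring, and C6 carries a double bond to the methoxy-bearing carbon, also outside the ring. Two bonds form, C7-C6 and C9-O1. C7-C9 drops to a single bond, and C6-O1 drops to a single bond.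

As drawn, from left to right, this step is a [2+2] cycloaddition of two ketenes to a 4-alkylidene beta-lactone (the diketene type).

What should happen, going by these structures alone? The forecaster reasoned that C7 would be the nucleophilic end of its ketene. It thought the ethyl group would keep C7 electron-rich. The forecaster reasoned that the oxygen lone pairs of the methoxy group would feed the terminal carbon and leave C6 as the natural point of attack. It expected the attack of C7 on C6 to come first and to push electron density onto O1. The forecaster argued that only then would O1 be nucleophilic enough to reach C9. So the path should run in two stages, with C7-C6 changing before C9-O1. The forecaster expected the transition state to sit centrally on the path. The forecaster thought that two small partners and good overlap at the ketene central carbons would give a moderate barrier.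

Now we take the calculation and walk from the reactant end toward the product end. The level is B3LYP-D3(BJ)/def2-SVP in the gas phase and the energies are given in electronic energy, unless something else is named; a barrier is counted from the complex of the two partners. The bond orders are of Wiberg's kind, in the IAO basis and the charges are IAO charges. Two distances are the things to watch, C7-C6 and C9-O1, each with its bond order.

Where along the path do we find the saddle? The transition state comes at 42% of the stretch of the path in which the bonds change. Let us stop at that structure and put both forming bonds on the board. 42% into the stretch of the path in which the bonds change, the electronic energy at B3LYP-D3(BJ)/def2-SVP in the gas phase stands at 16.1 kcal/mol above the complex of the two partners; C7-C6 is 1.71 Å long (bond order 0.65), C9-O1 is 2.50 Å long (0.12).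

The height of this saddle is what we want next. We write down a barrier in electronic energy above the complex of the two partners at B3LYP-D3(BJ)/def2-SVP in the gas phase that comes to 16.1 kcal/mol. Beside it goes a barrier in electronic energy above the complex of the two partners at ωB97M-V/def2-TZVP//B3LYP-D3(BJ)/def2-SVP in the gas phase that comes to 16.1 kcal/mol. The blind forecast of 24.0 kcal/mol for the barrier in electronic energy above the complex of the two partners at B3LYP-D3(BJ)/def2-SVP in the gas phase lies 7.9 kcal/mol over the calculated value. On the saddle's place along the path, the blind forecast that the transition state would be central does not hold: judged by how far the bond changes have come, the transition state is early.

Now the two bonds, each on its own. Let us put one marker on each bond and compare their places on the path. C7-C6 is half changed at 34% of the stretch of the path in which the bonds change, and C9-O1 is half changed at 70% of that stretch. Turning to the sequence, the blind forecast that C7-C6 would change before C9-O1 along the path holds: along the path C9-O1 lags behind C7-C6. The forecast that the path would run in two stages does not hold: the path has a single stage.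

We make one more stop on the far side of the saddle. There we look at C9-O1 again, with C7-C6 beside it, and at where the energy stands against the complex. 74% into the stretch of the path in which the bonds change, the electronic energy at B3LYP-D3(BJ)/def2-SVP in the gas phase stands at 3.5 kcal/mol above the complex of the two partners; C7-C6 is 1.54 Å long (bond order 0.91), C9-O1 is 1.83 Å long (0.55). The point at 74% of that stretch is not the path's end: its energy stands 37.8 kcal/mol above the minimum at the product end of the path. The calculation gives a reaction energy of -34.3 kcal/mol in electronic energy between the minima at the two ends of the path at B3LYP-D3(BJ)/def2-SVP in the gas phase.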